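The forecaster had the structures, the bonds that change and the question. It saw no number from the calculation. I begin with the same drawing: `c1nc(C[N:5]2C[C@H](O)C=C(C(=O)OC)C2)ccc1.c1(ccc(cc1)F)[CH2:7][Br:8]>>COC(=O)C1=C[C@@H](O)C[N@@+:5](Cc2ccccn2)([CH2:7]c2ccc(F)cc2)C1.[Br-:8]`.

As drawn, the step is a halide displacement at carbon by a tertiary amine.

I read the drawing once and commit to it. N5 is the ring nitrogen of the substrate and bears three carbons. C7 is the methylene carbon of the fluorobenzyl bromide, joined to the fluorinated ring and to Br8. N5-C7 forms and C7-Br8 breaks. In the product N5 carries a positive formal charge and Br8 is bromide.

Now the forecaster's reasoning. The forecaster reasoned that two neutral partners making separated charges would get no outside help. That should make the step hard. It argued that the benzylic carbon and the good bromide leaving group would lower the barrier. It thought the ring hydroxyl group might also help the departing bromine. It judged that the unsaturated ester and the pyridine ring would lower the nucleophilicity of N5. It concluded that the barrier would stay below that of a simple unassisted amine alkylation. It expected C7-Br8 to be strongly stretched at the saddle point. It reasoned that the benzylic centre would permit a somewhat open transition state, so N5-C7 should be longer there than in the product.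

I turn to the calculation. The source of energies and structures is OrbMol v2, which is a neural network potential. The scale is gas-phase free energy (Grimme's treatment of low modes, at 298 K and 1 atm), from the complex of the two partners, except where stated.

I take the energy first. For this step the computation finds a barrier that comes to 28.7 kcal/mol. The blind forecast of 21.0 kcal/mol for the barrier lay 7.7 kcal/mol too low. The path was traced from a single initial conformer.

Next, the shape. The three reacting atoms stand with N5-C7-Br8 at 160° in the transition structure.

Then the bonds themselves. GFN2-xTB yielded both the charges and the Wiberg bond orders. The two changing bonds carry an N5-C7 bond order of 0.36 at the saddle point and a C7-Br8 bond order of 0.44.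

Now the two partners. The substrate has given up charge at the saddle point, and the fluorobenzyl bromide has taken up charge at the saddle point.

Only the lengths remain, and I take them one bond at a time. For the bond that forms I read N5-C7 at 1.53 Å in the path's last minimum, then N5-C7 at 1.96 Å in the transition structure. The forecast of 2.10 Å for N5-C7 turned out 0.14 Å too long.

For the bond that breaks I set C7-Br8 at 1.96 Å at the reactant end of the path beside a C7-Br8 distance of 2.60 Å at the transition state. The forecast of 2.50 Å for C7-Br8 turned out 0.10 Å too short. The potential aims to copy ωB97M-V/def2-TZVPD.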